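What changes when methanol passes two hydrogens to this aldehyde, and how high is the barrier?

Let us start from the drawing and from the groups around the reacting atoms: `[CH3:3][OH:4].C[C@@H](c1ccccc1Cl)[CH:9]=[O:2]>>[CH2:3]=[O:4].C[C@@H](c1ccccc1Cl)[CH2:9][OH:2]`.

The step drawn here, read from left to right, is an uncatalysed transfer of two hydrogens from an alcohol to a carbonyl group.

On the left, `[CH3:3][OH:4]` is methanol. Its carbon, C3, bears three hydrogens, one of them named H3, and a single bond to O4. O4 bears H4 and nothing else beyond C3. The other molecule, `C[C@H]([CH:9]=[O:2])c1ccccc1Cl`, is an aldehyde. Its carbonyl carbon, C9, bears one hydrogen of its own, a double bond to O2 and a single bond to a neighbouring carbon. That neighbouring carbon is a stereocentre: it carries a hydrogen, a methyl group and a benzene ring. The ring has six carbons, and a chlorine sits on the ring carbon next to the point of attachment, in the ortho position. O2 carries nothing but its double bond to C9.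

Two bonds form and two break. H3-C3 breaks and H3-C9 forms, so H3 passes from carbon to carbon. O4-H4 breaks and H4-O2 forms, so H4 passes from oxygen to oxygen. C3-O4 rises to a double bond, and C9-O2 drops to a single bond. The stereocentre, the methyl group and the chlorinated ring take part in none of these changes as drawn. On the right stand formaldehyde, `[CH2:3]=[O:4]`, and a primary alcohol, `C[C@H]([CH2:9][OH:2])c1ccccc1Cl`, whose C9 now bears two hydrogens and whose O2 now bears the former H4.

Gas phase, electronic energies, barriers from the separated molecules; the geometries come from B3LYP-D3(BJ)/def2-SVP. The barrier of this step: 20.4 kcal/mol at B3LYP-D3(BJ)/def2-SVP; 29.8 kcal/mol at ωB97M-V/def2-TZVP; the move, +9.4 kcal/mol. Of its class 92 steps are computed alike: for them that move has a median of +9.1 kcal/mol, and eight of ten lie between +8.6 kcal/mol and +9.9 kcal/mol: this step lies inside that span. The barrier at B3LYP-D3(BJ)/def2-SVP with the class's median added came within 0.8 kcal/mol of the barrier at ωB97M-V/def2-TZVP in eight of ten or more of these steps: allow for as much on a next step of the class. This step's own sum, 29.5 kcal/mol, misses its barrier at ωB97M-V/def2-TZVP by 0.3 kcal/mol: within the allowance; without the median added the miss is 9.4 kcal/mol; this step is one of the 92 steps counted.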